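In `Cl[Si:1]Cl.c1ccc([SiH3:3])cc1>>Cl[SiH:1](Cl)[SiH2:3]c1ccccc1`, two chlorine atoms sit on Si1, which carries no hydrogen on the left-hand side, while Si3 bears a phenyl ring and three hydrogens, one of them named H3. On the right-hand side, Si1 holds both chlorine atoms, the former H3 and Si3, and Si3 bears the phenyl ring and two hydrogens. The bond Si3-H3 breaks, and the new bonds Si1-Si3 and Si1-H3 form. The step drawn here, read from left to right, is an insertion of a silylene into the Si-H bond of a hydrosilane.

One saddle point lies between these two sides, yet it can carry several numbers, all of them correct. How high does it stand, and in which kind of energy? How far does the figure move between kinds of energy, between levels and between media?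

A reference comes first: energies are given in electronic energy at ωB97M-V/def2-TZVP//B3LYP-D3(BJ)/def2-SVP in the gas phase and a barrier is counted from the complex of the two partners, unless something else is named. On that footing, the calculation places the saddle point at a 20.0 kcal/mol barrier above the complex of the two partners, in electronic energy at ωB97M-V/def2-TZVP//B3LYP-D3(BJ)/def2-SVP in the gas phase.

The next kind of energy brings a 19.6 kcal/mol barrier above the complex of the two partners, in electronic energy with zero-point energy at ωB97M-V/def2-TZVP//B3LYP-D3(BJ)/def2-SVP in the gas phase. Next comes an 18.9 kcal/mol barrier above the complex of the two partners, in enthalpy at ωB97M-V/def2-TZVP//B3LYP-D3(BJ)/def2-SVP in the gas phase. The step then stands at a 20.4 kcal/mol barrier above the complex of the two partners, in free energy (harmonic, 1 atm) at ωB97M-V/def2-TZVP//B3LYP-D3(BJ)/def2-SVP in the gas phase.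

The treatment of low modes after Grimme gives each vibration an entropy between that of a harmonic oscillator and that of a free rotor, the softer the vibration the closer to the rotor, and it leaves zero-point energy and enthalpy harmonic. With this treatment, the computed value is a 20.2 kcal/mol barrier above the complex of the two partners, in free energy (low modes after Grimme, 1 atm) at ωB97M-V/def2-TZVP//B3LYP-D3(BJ)/def2-SVP in the gas phase.

The standard state remains. For the harmonic treatment, its change leads to a 20.4 kcal/mol barrier above the complex of the two partners, in free energy (harmonic, 1 M) at ωB97M-V/def2-TZVP//B3LYP-D3(BJ)/def2-SVP in the gas phase. For the treatment after Grimme, the same change leads to a 20.2 kcal/mol barrier above the complex of the two partners, in free energy (low modes after Grimme, 1 M) at ωB97M-V/def2-TZVP//B3LYP-D3(BJ)/def2-SVP in the gas phase.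

What do other levels give for the same geometries? In the calculation, with the saddle point and the minima on both sides kept as optimised at B3LYP-D3(BJ)/def2-SVP, the barrier in electronic energy above the complex of the two partners in the gas phase comes to 24.6 kcal/mol at B3LYP-D3(BJ)/def2-SVP, 21.2 kcal/mol at M06-2X/6-31G(d), 19.8 kcal/mol at M06-2X/def2-TZVP, 17.4 kcal/mol at ωB97X-D/def2-TZVP and 20.0 kcal/mol at ωB97M-V/def2-TZVP. Set against the level of the geometry, going from B3LYP-D3(BJ)/def2-SVP to M06-2X/6-31G(d)//B3LYP-D3(BJ)/def2-SVP, in electronic energy in the gas phase, lowers the barrier, counted from the complex of the two partners, by 3.4 kcal/mol. In the same comparison, going from B3LYP-D3(BJ)/def2-SVP to M06-2X/def2-TZVP//B3LYP-D3(BJ)/def2-SVP, in electronic energy in the gas phase, lowers the barrier, counted from the complex of the two partners, by 4.8 kcal/mol. Likewise, going from B3LYP-D3(BJ)/def2-SVP to ωB97X-D/def2-TZVP//B3LYP-D3(BJ)/def2-SVP, in electronic energy in the gas phase, lowers the barrier, counted from the complex of the two partners, by 7.2 kcal/mol.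

How far does a surrounding continuum move the barrier? At B3LYP-D3(BJ)/def2-SVP, in electronic energy, a conductor-like polarizable continuum model of acetonitrile in place of the gas phase moves the barrier, counted from the complex of the two partners, by 0.1 kcal/mol: the two values count as about the same. For the second model of that solvent, at B3LYP-D3(BJ)/def2-SVP, in electronic energy, the SMD (solvation model based on density) continuum model of acetonitrile in place of the gas phase moves the barrier, counted from the complex of the two partners, by 0.2 kcal/mol: the two values count as about the same. Turning to the other solvent, at B3LYP-D3(BJ)/def2-SVP, in electronic energy, a conductor-like polarizable continuum model of toluene in place of the gas phase moves the barrier, counted from the complex of the two partners, by 0.0 kcal/mol: the two values count as about the same. In the remaining pairing, at B3LYP-D3(BJ)/def2-SVP, in electronic energy, the SMD (solvation model based on density) continuum model of toluene in place of the gas phase moves the barrier, counted from the complex of the two partners, by 0.3 kcal/mol: the two values count as about the same.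

Where does the step lead? The calculation finds a reaction energy that comes to -26.0 kcal/mol between the minima at the two ends of the path, in electronic energy at B3LYP-D3(BJ)/def2-SVP in the gas phase. The step shows a reaction energy that comes to -27.8 kcal/mol between the minima at the two ends of the path, in electronic energy at ωB97M-V/def2-TZVP//B3LYP-D3(BJ)/def2-SVP in the gas phase.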